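Bonds to account for in `COC(=O)c1ccc([C:2]2=[C:5](C)[C:9](=[O:3])[C:4](=[O:8])[O:10]2)cc1>>COC(=O)c1ccc([C:2]([C:5](C)=[C:9]=[O:3])=[O:10])cc1.[C-:4]#[O+:8]`: O10-C4 breaks and C4-C9 breaks, and both of them belong to C4. As drawn, from left to right, this step is a loss of carbon monoxide from a furan-2,3-dione to an alpha-oxoketene.

The reactant has a five-membered ring made of C2, C5, C9, C4 and O10. C4 stands between C9 and O10 and carries O8 as a carbonyl oxygen. C4 leaves with O8 as `[C-:4]#[O+:8]`, and C4-O8 is drawn double in the reactant and triple in carbon monoxide. What remains is the open chain `COC(=O)c1ccc([C:2](=[O:10])[C:5](C)=[C:9]=[O:3])cc1`. O10-C2 rises to a double bond, C5-C2 drops to a single bond, and C9-C5 rises to a double bond. The aryl ring with its ester group stays on C2, and the methyl group stays on C5.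

How high is the saddle point that takes this ring apart? What does the loss of carbon monoxide cost between the separate molecules? How far do these numbers differ from level to level?

The saddle point and the minima on both sides were optimised at B3LYP-D3(BJ)/def2-SVP, and each other level below is a single point on those structures. Unless something else is named, an energy here is an electronic energy at B3LYP-D3(BJ)/def2-SVP in the gas phase, and a barrier is counted from the reactant at its lowest located minimum. The calculation gives a 35.6 kcal/mol barrier in electronic energy above the reactant at its lowest located minimum at B3LYP-D3(BJ)/def2-SVP in the gas phase. For the whole step it finds a reaction energy in electronic energy between the separate, relaxed molecules of the two sides at B3LYP-D3(BJ)/def2-SVP in the gas phase that comes to 25.0 kcal/mol. Every shift below is counted against that barrier.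

Start with the two levels that share the basis set of the geometry. The first of them brings a 36.3 kcal/mol barrier in electronic energy above the reactant at its lowest located minimum at B3LYP/def2-SVP//B3LYP-D3(BJ)/def2-SVP in the gas phase. Its counterpart for the whole step is a reaction energy in electronic energy between the separate, relaxed molecules of the two sides at B3LYP/def2-SVP//B3LYP-D3(BJ)/def2-SVP in the gas phase that comes to 22.1 kcal/mol. In electronic energy in the gas phase, the change from B3LYP-D3(BJ)/def2-SVP to B3LYP/def2-SVP//B3LYP-D3(BJ)/def2-SVP moves the barrier, counted from the reactant at its lowest located minimum, by 0.7 kcal/mol, which counts as about the same.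

The second level on that basis set carries a 42.5 kcal/mol barrier in electronic energy above the reactant at its lowest located minimum at PBE0-D3(BJ)/def2-SVP//B3LYP-D3(BJ)/def2-SVP in the gas phase. Beside it stands a reaction energy in electronic energy between the separate, relaxed molecules of the two sides at PBE0-D3(BJ)/def2-SVP//B3LYP-D3(BJ)/def2-SVP in the gas phase that comes to 33.1 kcal/mol. In electronic energy in the gas phase, the change from B3LYP-D3(BJ)/def2-SVP to PBE0-D3(BJ)/def2-SVP//B3LYP-D3(BJ)/def2-SVP raises the barrier, counted from the reactant at its lowest located minimum, by 6.9 kcal/mol.

Three levels remain, and in these the basis set differs from that of the geometry. The first one has a 34.5 kcal/mol barrier in electronic energy above the reactant at its lowest located minimum at M06-2X/def2-TZVP//B3LYP-D3(BJ)/def2-SVP in the gas phase. The whole step there comes with a reaction energy in electronic energy between the separate, relaxed molecules of the two sides at M06-2X/def2-TZVP//B3LYP-D3(BJ)/def2-SVP in the gas phase that comes to 16.7 kcal/mol. In electronic energy in the gas phase, the change from B3LYP-D3(BJ)/def2-SVP to M06-2X/def2-TZVP//B3LYP-D3(BJ)/def2-SVP lowers the barrier, counted from the reactant at its lowest located minimum, by 1.1 kcal/mol.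

Keeping that basis set and taking another functional, the calculation has a 35.5 kcal/mol barrier in electronic energy above the reactant at its lowest located minimum at ωB97X-D/def2-TZVP//B3LYP-D3(BJ)/def2-SVP in the gas phase. The step as a whole stands at a reaction energy in electronic energy between the separate, relaxed molecules of the two sides at ωB97X-D/def2-TZVP//B3LYP-D3(BJ)/def2-SVP in the gas phase that comes to 18.8 kcal/mol. In electronic energy in the gas phase, the change from B3LYP-D3(BJ)/def2-SVP to ωB97X-D/def2-TZVP//B3LYP-D3(BJ)/def2-SVP moves the barrier, counted from the reactant at its lowest located minimum, by 0.1 kcal/mol, which counts as about the same.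

Last, that functional on another basis set yields a 34.5 kcal/mol barrier in electronic energy above the reactant at its lowest located minimum at ωB97X-D/6-311+G(d,p)//B3LYP-D3(BJ)/def2-SVP in the gas phase. For the whole step the calculation has a reaction energy in electronic energy between the separate, relaxed molecules of the two sides at ωB97X-D/6-311+G(d,p)//B3LYP-D3(BJ)/def2-SVP in the gas phase that comes to 18.3 kcal/mol. In electronic energy in the gas phase, the change from B3LYP-D3(BJ)/def2-SVP to ωB97X-D/6-311+G(d,p)//B3LYP-D3(BJ)/def2-SVP lowers the barrier, counted from the reactant at its lowest located minimum, by 1.1 kcal/mol.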